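`C[C:3](=[O:7])[N-:8][N+:5]#[C:4]c1ccncc1`

The four bonds in question are C4-O7, N8-C3, C4-N5 and C3-O7, all between labelled atoms of `C[C:3](=[O:7])[N-:8][N+:5]#[C:4]c1ccncc1>>C[c:3]1[o:7][c:4](-c2ccncc2)[n:5][n:8]1`. As drawn, from left to right, this step is a ring closure of an N-acyl nitrile imine to a 1,3,4-oxadiazole.

Take the reactant, `C[C:3](=[O:7])[N-:8][N+:5]#[C:4]c1ccncc1`, atom by atom. An open chain runs from a methyl group to the carbonyl carbon C3, which carries O7 through a double bond. From C3 the chain passes to N8, on to N5, and on to C4, and C4 carries a pyridine ring. N8 bears a formal negative charge and N5 a formal positive one, so the molecule is neutral overall. N5 is joined to C4 by a triple bond. The pyridine ring is bound to C4 through the ring carbon opposite its nitrogen, and that nitrogen is unlabelled and takes no part in the drawn change.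

The product, `C[c:3]1[o:7][c:4](-c2ccncc2)[n:5][n:8]1`, is a five-membered ring of C3, O7, C4, N5 and N8, and it bears no formal charges. In that ring O7 is bonded to both C3 and C4, and the two nitrogens stand next to each other between C3 and C4.

Read along the chain, the atoms O7, C3, N8, N5 and C4 have O7 at one end and C4 at the other, so joining those two ends closes the ring. C4-O7 forms, and it is the one new connection between atoms. C3-O7 drops to a single bond. N8-C3 gains double-bond character. C4-N5 is a triple bond in the reactant and a ring bond in the product.

The groups on the reacting atoms stay where they are drawn: the methyl group on C3 and the pyridine ring on C4. C3 has three neighbours on both sides of the arrow: the methyl carbon, O7 and N8. C4 has two neighbours in the reactant, N5 and the pyridine carbon, and gains O7 as a third in the product. O7 goes from one neighbour to two. None of the five atoms of the ring bears a hydrogen on either side, and the two sides of the arrow hold the same atoms.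

A bond's progress is the share made of its change in Wiberg bond order from end to end of the path; the energies, electronic, in the gas phase, at B3LYP-D3(BJ)/def2-SVP, count from the minimum at the reactant end of the path. 6.0 kcal/mol up to the saddle point, -33.6 kcal/mol from end to end of the path. At the saddle point C4-O7 measures 2.33 Å (bond order 0.21). The forming bond has come 16% of its way at the saddle point; the 97 steps of its class computed alike show a median of 16%, eight of ten between 15% and 17%: this step lies at that median. Cut in two at their median reaction energy, -31.8 kcal/mol, these steps stand so: the more downhill half has its saddle points at a median of 16%, the other half at 16%: within a point of each other: in this class the two halves do not part; this step is of the more downhill half. Three classes computed alike, in the order of their median reaction energies, each with that median and with the median of how far the bonds have come at its saddle points: 88 steps of the kind an allylboration of an aldehyde: -35.9 kcal/mol, 38%; this step's own class, 97 steps: -31.8 kcal/mol, 16%; 494 steps of the kind a retro-hetero-Diels-Alder loss of carbon dioxide from a 3,6-dihydro-2-pyranone to a diene: -0.4 kcal/mol, 53%. Eight of ten or more of the steps of this step's class keep within one point of its median; allow for as much on a next step of the class. On the same geometries the more reliable ωB97M-V/def2-TZVP gives this step a reaction energy of -43.0 kcal/mol. At ωB97M-V/def2-TZVP the median reaction energy for this step's class would be about -41 kcal/mol in place of -31.8 kcal/mol.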